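`C/[C:7](=[C:9](\N)[CH:5]=O)[CH2:4]O`

Take the ring in which the bonds change: at the saddle point the reacting atoms C4, C5, C9 and C7 form a ring of four atoms. Now write the reaction down with those labels on it: `C/[C:7](=[C:9](\N)[CH:5]=O)[CH2:4]O>>O=[CH:5][CH2:4]O.C[C:7]#[C:9]N`. What do you see? One molecule stands on the left, two on the right. C7 and C9 are joined by a double bond; C7 carries a methyl group and C4, and C9 carries the amino group and C5. C4 bears a hydroxyl group, and C5 is the aldehyde carbon. Which bonds have to change? Look at the product with two oxygens: C4 and C5 are neighbours there, so the new bond C4-C5 forms. C4-C7 breaks and C9-C5 breaks, and C7 and C9 are drawn with a triple bond in the other product.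

So what is open? How high is the saddle point, what separates the two ends of the path, and how far do those numbers differ from one level to another? The level is B3LYP-D3(BJ)/def2-SVP in the gas phase and the energies are given in electronic energy, unless something else is named; a barrier is counted from the minimum at the reactant end of the path. The saddle point and the minima on both sides were optimised at B3LYP-D3(BJ)/def2-SVP, and every other level you meet today is a single point on those geometries. The step has a barrier of 93.9 kcal/mol in electronic energy above the minimum at the reactant end of the path at B3LYP-D3(BJ)/def2-SVP in the gas phase. It also has a 35.9 kcal/mol reaction energy in electronic energy between the minima at the two ends of the path at B3LYP-D3(BJ)/def2-SVP in the gas phase.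

Keep the same basis set and leave out the dispersion term: what then? This time you read a barrier of 93.8 kcal/mol in electronic energy above the minimum at the reactant end of the path at B3LYP/def2-SVP//B3LYP-D3(BJ)/def2-SVP in the gas phase. Beside it stands a 33.4 kcal/mol reaction energy in electronic energy between the minima at the two ends of the path at B3LYP/def2-SVP//B3LYP-D3(BJ)/def2-SVP in the gas phase. At B3LYP-D3(BJ)/def2-SVP, in electronic energy, the D3(BJ) dispersion term moves the barrier, counted from the minimum at the reactant end of the path, by 0.1 kcal/mol, which counts as about the same.

Now change functional and basis set at once: what does ωB97M-V/def2-TZVP give? You find a barrier of 94.3 kcal/mol in electronic energy above the minimum at the reactant end of the path at ωB97M-V/def2-TZVP//B3LYP-D3(BJ)/def2-SVP in the gas phase. For the two ends you find a 34.2 kcal/mol reaction energy in electronic energy between the minima at the two ends of the path at ωB97M-V/def2-TZVP//B3LYP-D3(BJ)/def2-SVP in the gas phase. One question remains, the shift against the level of the geometry. Set against B3LYP-D3(BJ)/def2-SVP, ωB97M-V/def2-TZVP//B3LYP-D3(BJ)/def2-SVP moves the barrier, counted from the minimum at the reactant end of the path, by 0.4 kcal/mol, which counts as about the same, both in electronic energy in the gas phase.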